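`CC(=O)OC[c:3]1[n:1][n:2](C)[c:9](=O)[o:7]1`

Notes on this step, starting from the drawing. The reactant is a five-membered ring. Its ring atoms are C3, N1, N2, C9 and O7. C3 carries an acetoxymethyl group, N2 carries a methyl group, and C9 carries a carbonyl oxygen and sits between N2 and O7. The step as drawn is `CC(=O)OC[c:3]1[n:1][n:2](C)[c:9](=O)[o:7]1>>CC(=O)OC[C:3]#[N+:1][N-:2]C.O=[C:9]=[O:7]`. The step drawn here, read from left to right, is a loss of carbon dioxide from a 1,3,4-oxadiazol-2(3H)-one to a nitrile imine.

Two ring bonds break, C3-O7 and N2-C9. C9 leaves with both its oxygens as carbon dioxide. The drawn product has a triple bond between C3 and N1, a positive charge on N1 and a negative charge on N2.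

From the structures one would expect a fairly stabilised ring with a carbamate-like arrangement around C9, so a lot of bonding would have to be given up on the way to the saddle point. The forecaster reasoned that carbon dioxide would be a very stable fragment to release, but that the charge-separated dipole would itself be high in energy. The forecaster mistakenly took the methyl group on N2, which is a weak electron donor, to give modest stabilisation to the negative charge there, and reasoned that the acetoxymethyl group on C3 should neither stabilise nor destabilise the forming dipole much. The forecaster concluded that the products should lie clearly above the reactant, and that the saddle point should lie further up again.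

Now the barrier itself. For these notes, energies are given in electronic energy at ωB97M-V/def2-TZVP//B3LYP-D3(BJ)/def2-SVP in the gas phase, unless something else is named, and a barrier is counted from the reactant at its lowest located minimum. The calculation finds a barrier of 60.3 kcal/mol in electronic energy above the reactant at its lowest located minimum at ωB97M-V/def2-TZVP//B3LYP-D3(BJ)/def2-SVP in the gas phase. The blind forecast of 40.0 kcal/mol for the barrier in electronic energy above the reactant at its lowest located minimum at ωB97M-V/def2-TZVP//B3LYP-D3(BJ)/def2-SVP in the gas phase lies 20.3 kcal/mol under the calculated value.

The minimum at the reactant end of the path is a second starting point. Counted from there, the climb comes out as a barrier of 60.4 kcal/mol in electronic energy above the minimum at the reactant end of the path at ωB97M-V/def2-TZVP//B3LYP-D3(BJ)/def2-SVP in the gas phase.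

Next, the level of theory, with the structures left alone. Keeping the structures of the saddle point and of the minima on both sides as B3LYP-D3(BJ)/def2-SVP gave them, the barrier in electronic energy above the reactant at its lowest located minimum in the gas phase is 55.1 kcal/mol at B3LYP-D3(BJ)/def2-SVP, 59.7 kcal/mol at M06-2X/def2-TZVP, 59.4 kcal/mol at PBE0-D3(BJ)/def2-TZVP, 62.0 kcal/mol at ωB97X-D/def2-SVP and 60.3 kcal/mol at ωB97M-V/def2-TZVP. Taking the geometry's own level as the reference, set against B3LYP-D3(BJ)/def2-SVP, M06-2X/def2-TZVP//B3LYP-D3(BJ)/def2-SVP raises the barrier, counted from the reactant at its lowest located minimum, by 4.6 kcal/mol, both in electronic energy in the gas phase. In the same comparison, set against B3LYP-D3(BJ)/def2-SVP, PBE0-D3(BJ)/def2-TZVP//B3LYP-D3(BJ)/def2-SVP raises the barrier, counted from the reactant at its lowest located minimum, by 4.3 kcal/mol, both in electronic energy in the gas phase. The third shift to note: set against B3LYP-D3(BJ)/def2-SVP, ωB97X-D/def2-SVP//B3LYP-D3(BJ)/def2-SVP raises the barrier, counted from the reactant at its lowest located minimum, by 6.9 kcal/mol, both in electronic energy in the gas phase.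

Now where the step leads. The path ends at a 44.5 kcal/mol reaction energy in electronic energy between the minima at the two ends of the path at ωB97M-V/def2-TZVP//B3LYP-D3(BJ)/def2-SVP in the gas phase. The geometry's own level has a 38.3 kcal/mol reaction energy in electronic energy between the minima at the two ends of the path at B3LYP-D3(BJ)/def2-SVP in the gas phase. The separate molecules show a 48.7 kcal/mol reaction energy in electronic energy between the separate, relaxed molecules of the two sides at ωB97M-V/def2-TZVP//B3LYP-D3(BJ)/def2-SVP in the gas phase. The blind forecast of 18.0 kcal/mol for the reaction energy in electronic energy between the separate, relaxed molecules of the two sides at ωB97M-V/def2-TZVP//B3LYP-D3(BJ)/def2-SVP in the gas phase lies 30.7 kcal/mol under the calculated value.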